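How far along its path does the saddle point of this step lie, and does the step go with the others of its class?

Start with the ring in which the bonds change: at the saddle point of `COC/[CH:7]=[S+:6]/[O-:1].C[C:4]#[C:8]Br>>COC[C@@H:7]1[S:6][O:1][C:8](Br)=[C:4]1C` the reacting atoms C7, S6, O1, C8 and C4 form a ring of five atoms. As drawn, from left to right, this step is a 1,3-dipolar cycloaddition of a sulfine (a thiocarbonyl oxide) to an alkyne.

Let us walk round those atoms in the drawn structures. The left-hand molecule, `COC/[CH:7]=[S+:6]/[O-:1]`, is the sulfine. Its carbon C7 carries one hydrogen and a methoxymethyl group, which places the ether oxygen one carbon removed from C7, and C7 is doubly bonded to S6. S6 carries a formal positive charge and is singly bonded to O1, which carries a formal negative charge. The three atoms C7, S6 and O1 thus make a chain, and its two ends, C7 and O1, are the atoms that take up new bonds. The second molecule, `C[C:4]#[C:8]Br`, is the alkyne, with a triple bond between C4 and C8. Its two ends differ: C4 carries a methyl group, and C8 carries a bromine atom.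

Now the changes. Two bonds form. The new bond C7-C4 joins the carbon with the methoxymethyl group to the carbon with the methyl group, and the new bond O1-C8 joins the oxygen to the carbon with the bromine. C7-S6 drops to a single bond, and C4-C8, triple as drawn in the alkyne, is drawn double in the product, `COC[C@@H:7]1[S:6][O:1][C:8](Br)=[C:4]1C`. The formal charges on S6 and O1 are gone from that drawing. There C7, S6, O1, C8 and C4 stand in a closed ring. C7 is a stereocentre with a defined configuration, and it carries its hydrogen, the methoxymethyl group, S6 and C4. The double bond between C4 and C8 carries the methyl group on C4 and the bromine on C8. Every atom of the two molecules stays in the product, and nothing leaves. The two forming bonds, C7-C4 and O1-C8, are the ones to watch along the path from the saddle point to both ends.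

At B3LYP-D3(BJ)/def2-SVP in the gas phase: electronic energies, counted from the complex of the two partners; a bond's progress is the share made of its change in Wiberg bond order between the path's two ends. 22.0 kcal/mol is the barrier, -60.2 kcal/mol the reaction energy. At the saddle point C7-C4 measures 2.28 Å (bond order 0.31) and O1-C8 measures 2.21 Å (bond order 0.26). 27%: so far, on the mean, the two forming bonds have come at the saddle point; over 405 steps of the class, computed alike, the median is 30%, and the middle eight tenths run from 28% to 31%: this step lies at the lower edge of that span, within a point of its end. Up to a reaction energy of -57.5 kcal/mol, their median, these steps make up the more downhill half, with saddle points at a median of 29%; the other half at 30%: within a point of each other: in this class the two halves do not part; this step is of the more downhill half. Beside two other classes computed alike, from the most downhill on, each with its median reaction energy and the median of how far the bonds have come at its saddle points: this step's own class, 405 steps: -57.5 kcal/mol, 30%; 415 steps of the kind a 1,3-dipolar cycloaddition of a nitrone to an alkene: -20.9 kcal/mol, 39%; 210 steps of the kind a Diels-Alder reaction of an azine with an alkene: -7.0 kcal/mol, 42%. Eight of ten or more of the steps of this step's class keep within 2 points of its median; allow for as much on a next step of the class. The def2-SVP basis is too small for the bonds of oxidised sulfur. On the same geometries the more reliable ωB97M-V/def2-TZVP gives this step a barrier of 30.8 kcal/mol and a reaction energy of -50.2 kcal/mol. At ωB97M-V/def2-TZVP the median reaction energy for this step's class would be about -50 kcal/mol in place of -57.5 kcal/mol. At ωB97M-V/def2-TZVP the median reaction energy for the Diels-Alder reaction of an azine with an alkene would be about -13 kcal/mol in place of -7.0 kcal/mol.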